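I start with the drawing: `C[c:7]1[cH:6][cH:5]c(=O)o[cH:9]1.c1ccc([C:8]#[CH:4])nc1>>C[C:7]1=[CH:6][C@H:5]2C(=O)O[C@@H:9]1[C:8](c1ccccn1)=[CH:4]2`. In the ring of the first molecule, C5 carries a hydrogen and sits next to the carbonyl carbon. C9 also carries a hydrogen and is bonded to the ring oxygen. Its neighbour C7 holds the methyl group, and C6 lies between C5 and C7. In the second molecule, C8 holds the pyridine ring and C4 is the terminal carbon of the triple bond, with its hydrogen. Now the bonds. Two bonds form: C5-C4 and C9-C8. C6-C7 rises to a double bond. C5-C6 drops to a single bond, and C7-C9 does too. The triple bond C4-C8 becomes a double bond. The carbonyl carbon and the ring oxygen stay bonded in the product. The step drawn here, read from left to right, is a Diels-Alder reaction of a 2-pyrone with an alkyne.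

How high is the barrier? Counted from where? Does its value move when the method moves? I need a convention, and I fix it now: unless something else is named, an energy here is an electronic energy at ωB97M-V/def2-TZVP on geometries from B3LYP-D3(BJ)/def2-SVP in the gas phase, and a barrier is counted from the separated molecules. The saddle point of this step carries a 19.6 kcal/mol barrier in electronic energy above the separated molecules at ωB97M-V/def2-TZVP//B3LYP-D3(BJ)/def2-SVP in the gas phase. That is my reference value.

The separated molecules are one starting point. The two partners also form a complex, a minimum at the reactant end of the path. I move the zero there, and the same saddle point carries a 25.8 kcal/mol barrier in electronic energy above the complex of the two partners at ωB97M-V/def2-TZVP//B3LYP-D3(BJ)/def2-SVP in the gas phase. How far apart do the two zeros lie at the level of the geometries? Counted from the complex of the two partners the barrier in electronic energy at B3LYP-D3(BJ)/def2-SVP in the gas phase is 8.3 kcal/mol higher than counted from the separated molecules. One caution: in a basis of this size each partner borrows the other's basis functions once the two are close, which lowers the complex and the transition state by a few kcal/mol against the separated molecules (basis-set superposition).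

I return the zero to the separated molecules and turn to the level of theory. Side by side, on the geometries optimised at B3LYP-D3(BJ)/def2-SVP, the saddle point's and those of the minima on both sides, the barrier in electronic energy above the separated molecules in the gas phase comes to 14.7 kcal/mol at B3LYP-D3(BJ)/def2-SVP, 18.8 kcal/mol at B3LYP-D3(BJ)/def2-TZVP, 16.8 kcal/mol at M06-2X/6-31G(d), 18.5 kcal/mol at ωB97X-D/def2-SVP and 19.6 kcal/mol at ωB97M-V/def2-TZVP. Now I compare each level with the one that produced the geometries. In electronic energy in the gas phase, the change from B3LYP-D3(BJ)/def2-SVP to B3LYP-D3(BJ)/def2-TZVP//B3LYP-D3(BJ)/def2-SVP raises the barrier, counted from the separated molecules, by 4.1 kcal/mol. Next, in electronic energy in the gas phase, the change from B3LYP-D3(BJ)/def2-SVP to M06-2X/6-31G(d)//B3LYP-D3(BJ)/def2-SVP raises the barrier, counted from the separated molecules, by 2.1 kcal/mol. And for the remaining level, in electronic energy in the gas phase, the change from B3LYP-D3(BJ)/def2-SVP to ωB97X-D/def2-SVP//B3LYP-D3(BJ)/def2-SVP raises the barrier, counted from the separated molecules, by 3.8 kcal/mol.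

The medium comes last, and I take its four entries one by one. Going from the gas phase to a conductor-like polarizable continuum model of toluene at B3LYP-D3(BJ)/def2-SVP, in electronic energy, raises the barrier, counted from the separated molecules, by 1.7 kcal/mol. After that, going from the gas phase to the SMD (solvation model based on density) continuum model of toluene at B3LYP-D3(BJ)/def2-SVP, in electronic energy, raises the barrier, counted from the separated molecules, by 1.2 kcal/mol. Then I change the solvent, and going from the gas phase to a conductor-like polarizable continuum model of acetonitrile at B3LYP-D3(BJ)/def2-SVP, in electronic energy, raises the barrier, counted from the separated molecules, by 3.2 kcal/mol. One entry completes the set: going from the gas phase to the SMD (solvation model based on density) continuum model of acetonitrile at B3LYP-D3(BJ)/def2-SVP, in electronic energy, raises the barrier, counted from the separated molecules, by 2.8 kcal/mol.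

Where does the step lead? The path ends with a -35.4 kcal/mol reaction energy in electronic energy between the minima at the two ends of the path at B3LYP-D3(BJ)/def2-SVP in the gas phase. The reference level gives a -38.7 kcal/mol reaction energy in electronic energy between the minima at the two ends of the path at ωB97M-V/def2-TZVP//B3LYP-D3(BJ)/def2-SVP in the gas phase.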